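In `CC/[CH:5]=[N+:3](/C)[O-:4].N#C/[CH:7]=[CH:2]/C#N>>CC[C@H:5]1[N:3](C)[O:4][C@H:2](C#N)[C@H:7]1C#N`, C5 carries an ethyl group and a hydrogen, N3 carries a methyl group and a formal positive charge, O4 carries a formal negative charge, and C7 and C2 each carry one cyano group and one hydrogen. As drawn, from left to right, this step is a 1,3-dipolar cycloaddition of a nitrone to an alkene. Two bonds form, C5-C7 and O4-C2, and the product ring holds five atoms: C5, N3, O4, C2 and C7. C5-N3 drops to a single bond and C7-C2 drops to a single bond.

The forecaster reasoned that the two cyano groups would lower the empty orbitals of the alkene. It reasoned that the weakly donating ethyl and methyl groups would raise the nitrone orbitals and narrow the gap between the partners. The forecaster expected a barrier below that of an unactivated alkene. The forecaster argued that trading two pi bonds for two sigma bonds should make the step strongly favorable. It mistakenly thought that the cyano groups would retain their conjugation in the product, where in fact both sit on saturated carbons and have lost it.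

The next question is how high the saddle point stands. The setting, unless another is named: electronic energy, ωB97M-V/def2-TZVP//B3LYP-D3(BJ)/def2-SVP, the gas phase, with a barrier measured from the separated molecules. The calculation gives a barrier of 7.2 kcal/mol in electronic energy above the separated molecules at ωB97M-V/def2-TZVP//B3LYP-D3(BJ)/def2-SVP in the gas phase. On this barrier, the blind forecast of 13.0 kcal/mol for the barrier in electronic energy above the separated molecules at ωB97M-V/def2-TZVP//B3LYP-D3(BJ)/def2-SVP in the gas phase turned out 5.8 kcal/mol too high.

The same saddle point can be quoted in other kinds of energy. Zero-point energy comes next, with a barrier of 8.8 kcal/mol in electronic energy with zero-point energy above the separated molecules at ωB97M-V/def2-TZVP//B3LYP-D3(BJ)/def2-SVP in the gas phase. Enthalpy brings a barrier of 8.1 kcal/mol in enthalpy above the separated molecules at ωB97M-V/def2-TZVP//B3LYP-D3(BJ)/def2-SVP in the gas phase. The harmonic treatment of free energy brings a barrier of 21.5 kcal/mol in free energy (harmonic, 1 atm) above the separated molecules at ωB97M-V/def2-TZVP//B3LYP-D3(BJ)/def2-SVP in the gas phase.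

The treatment of low modes after Grimme gives each vibration an entropy between that of a harmonic oscillator and that of a free rotor, closer to the rotor the softer the vibration, and it leaves zero-point energy and enthalpy harmonic. This treatment yields a barrier of 22.0 kcal/mol in free energy (low modes after Grimme, 1 atm) above the separated molecules at ωB97M-V/def2-TZVP//B3LYP-D3(BJ)/def2-SVP in the gas phase. The molar standard state yields a barrier of 19.6 kcal/mol in free energy (harmonic, 1 M) above the separated molecules at ωB97M-V/def2-TZVP//B3LYP-D3(BJ)/def2-SVP in the gas phase. Combined with the low modes after Grimme, that standard state yields a barrier of 20.1 kcal/mol in free energy (low modes after Grimme, 1 M) above the separated molecules at ωB97M-V/def2-TZVP//B3LYP-D3(BJ)/def2-SVP in the gas phase.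

The count can also start elsewhere, at the complex that the two partners form. From that zero, the calculation has a barrier of 15.4 kcal/mol in electronic energy above the complex of the two partners at ωB97M-V/def2-TZVP//B3LYP-D3(BJ)/def2-SVP in the gas phase. The free-energy count from the complex stands at a barrier of 18.2 kcal/mol in free energy (harmonic, 1 M) above the complex of the two partners at ωB97M-V/def2-TZVP//B3LYP-D3(BJ)/def2-SVP in the gas phase.

The step ends in the product. The separated molecules show a -29.6 kcal/mol reaction energy in electronic energy between the separate, relaxed molecules of the two sides at ωB97M-V/def2-TZVP//B3LYP-D3(BJ)/def2-SVP in the gas phase. The blind forecast of -31.0 kcal/mol for the reaction energy in electronic energy between the separate, relaxed molecules of the two sides at ωB97M-V/def2-TZVP//B3LYP-D3(BJ)/def2-SVP in the gas phase turned out 1.4 kcal/mol too low, which counts as a hit. The path shows a -21.4 kcal/mol reaction energy in electronic energy between the minima at the two ends of the path at ωB97M-V/def2-TZVP//B3LYP-D3(BJ)/def2-SVP in the gas phase. The geometry level shows a -13.0 kcal/mol reaction energy in electronic energy between the minima at the two ends of the path at B3LYP-D3(BJ)/def2-SVP in the gas phase.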